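`C/[N:9]=[N+:1](\C)[N-:7]C(=O)C(F)(F)F.C/[CH:4]=[CH:5]/C>>C[N:9]1[N:1](C)[N:7](C(=O)C(F)(F)F)[C@@H:5](C)[C@@H:4]1C`

`C/[N:9]=[N+:1](\C)[N-:7]C(=O)C(F)(F)F.C/[CH:4]=[CH:5]/OC(F)(F)F>>C[N:9]1[N:1](C)[N:7](C(=O)C(F)(F)F)[C@H:5](OC(F)(F)F)[C@H:4]1C`

The pair shown is made of two reactions of a single class: each time, from left to right as drawn, a 1,3-dipolar cycloaddition of an azimine to an alkene.

One thing differs between the two drawings: the group on C5 is a methyl group in the methyl member and a trifluoromethoxy group in the trifluoromethoxy member. Left-hand side, each member: two separate molecules. One is the azimine, an open chain N9, N1, N7, with a double bond between N9 and N1, a positive charge on N1 and a negative charge on N7. N9 and N1 each carry a methyl group, N7 a trifluoroacetyl group. The other is the alkene, with a double bond between C4 and C5, and C4 carries a methyl group. Right-hand side, each member: one neutral molecule with a five-membered ring. Going round it: N9, N1, N7, C5, C4, and back to N9. New on the right in both members: two bonds form, N9-C4 and N7-C5. Gone: the double bonds, as N9-N1 drops to a single bond and C4-C5 drops to a single bond, and also the charges on N1 and N7. Position of the changed group: directly on C5, one of the atoms whose bonds change, on both sides of the arrow. On the left C5 is an alkene carbon; on the right it is the ring carbon between N7 and C4. In the trifluoromethoxy member oxygen is the atom attached to C5, and the three fluorines stand on the carbon beyond that oxygen.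

Either member's reaction energy is a difference between the separate, relaxed molecules of the two sides: right-hand side less left-hand side; a difference of 1.0 kcal/mol or less is too close to call; above that, the lower reaction energy is the more negative or less positive one; only the level changes; the reaction energies stay electronic and in the gas phase; reactants and products keep the structures optimised at B3LYP-D3(BJ)/def2-SVP, at whichever level their energy is computed.

The methyl member has a reaction energy of -38.2 kcal/mol at B3LYP-D3(BJ)/def2-SVP, the trifluoromethoxy member one of -46.0 kcal/mol; the trifluoromethoxy member's reaction energy is the lower of the two, by 7.8 kcal/mol.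

At ωB97M-V/def2-TZVP, -38.7 kcal/mol is computed as the reaction energy of the methyl member, -46.5 kcal/mol as that of the trifluoromethoxy member; the difference comes to 7.8 kcal/mol, and the lower value belongs to the trifluoromethoxy member.

The difference, the trifluoromethoxy member's reaction energy less the methyl member's, is itself a reaction energy: that of a formal exchange, the trifluoromethoxy member's reaction run forwards and the methyl member's run backwards.

Between B3LYP-D3(BJ)/def2-SVP and ωB97M-V/def2-TZVP the shifts in reaction energy are -0.5 kcal/mol for the methyl member, -0.5 kcal/mol for the trifluoromethoxy member; the difference is -7.8 kcal/mol both times: unchanged to the tenth.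

For this class the count runs over 300 pairs, which draw on 222 reactions: one reaction energy shifts by 1.4 kcal/mol and a pair's difference by 0.8 kcal/mol (median sizes); in eight pairs out of ten the difference changes by 1.4 kcal/mol at most; of 235 pairs with a lower member at B3LYP-D3(BJ)/def2-SVP, that member is still the lower at ωB97M-V/def2-TZVP in 214, the other one in none, and the call is too close in 21; this pair is one of the pairs counted for the class.

For a pair of the class that was not counted, the difference at B3LYP-D3(BJ)/def2-SVP is kept as the estimate at ωB97M-V/def2-TZVP, with 1.4 kcal/mol either way covering eight cases out of ten; of the 235 ranked pairs the ranking survives in 214; one reaction energy alone shifts by 1.4 kcal/mol in the median, more than the 0.8 kcal/mol of a difference but short of double; what is measured is the change of level, not the error of either level.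

In this pair the difference is the same to the tenth at both settings, within the rule's 1.4 kcal/mol; and the trifluoromethoxy member keeps the lower reaction energy from B3LYP-D3(BJ)/def2-SVP to ωB97M-V/def2-TZVP.

How often such an estimate holds was counted on some computed cases of the class; for further cases it may hold less often.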